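First thought on seeing `c1cc(N2CC[N:5]([C@H]3CCCC[C@@H]3O)C[C@@H]2C)ccc1.C[CH2:6][Br:7]>>C[C@H]1C[N@@+:5]([C@H]2CCCC[C@@H]2O)([CH2:6]C)CCN1c1ccccc1.[Br-:7]`: the forecaster reasoned that two neutral partners would become an ammonium cation and a bromide anion.

What happens here is a halide displacement at carbon by a tertiary amine.

From the drawing: the substrate holds a six-membered ring with two nitrogens, one of them bearing a phenyl group. The other nitrogen, N5, also carries a cyclohexane ring, and that ring has a hydroxyl group on the carbon next to the one bound to N5. In the bromoethane, C6 is a methylene carbon bound to a methyl group and to Br7. N5-C6 forms and C6-Br7 breaks. In the product N5 bears a positive charge and Br7 stands apart as bromide.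

The forecaster reasoned that charge would separate between the partners at the saddle point, and it expected that to cost energy with nothing to stabilise it. The bromide should be well detached at the saddle point. The forecaster expected the cyclohexyl carbon on N5 and the ring around N5 to get in the way. The methyl group on C6 should add a little to that. Both should raise the barrier and keep N5-C6 somewhat longer than in an amine with smaller groups. Against this, the forecaster pictured the hydroxyl group turning toward the departing bromide to help hold its growing negative charge. That group might already touch N5 or the bromine in the reactants, so the forecaster expected a moderate net lowering. The forecaster expected C6-Br7 to be stretched well past its normal length. N5-C6 should be fairly advanced but still longer than a finished ammonium bond.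

Now to the calculation. Both geometries and energies rest on OrbMol v2 (a neural network potential). Counting starts at the complex of the two partners, in gas-phase electronic energy, unless noted.

For the step as drawn, the computation returns a barrier of 28.7 kcal/mol. The blind forecast of 28.0 kcal/mol for the barrier came out 0.7 kcal/mol too low. The barrier is that of one starting conformer.

GFN2-xTB yielded the Wiberg bond orders and the charges. The saddle point carries a bond order of 0.38 for N5-C6 at the transition state and a bond order of 0.50 for C6-Br7.

For the bond that forms, the computation finds N5-C6 measuring 1.52 Å at the path's end, and the saddle point shows N5-C6 at 1.98 Å at the saddle point. The guess of 2.05 Å for N5-C6 came out 0.07 Å too long.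

Turning to the bond that breaks, the reactant side has C6-Br7 measuring 1.96 Å at the reactant end, and the optimised structure of the saddle point has C6-Br7 at 2.56 Å in the transition state. The guess of 2.60 Å for C6-Br7 turned out 0.04 Å too long. The potential imitates ωB97M-V in def2-TZVPD.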